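I start from what is on the page: `CCO[C@@H:8]1[C:6](=O)[CH:3]=[C:9]1OC>>CCO/[CH:8]=[C:9](/OC)[CH:3]=[C:6]=O`.

The forecaster pictured the whole step as the stretching of one ring bond, C6-C8. The step drawn here, read from left to right, is an electrocyclic ring opening of a cyclobutenone to a vinylketene.

I read the drawing atom by atom. The ring has four members: C6, C3, C9 and C8. C6 carries the carbonyl oxygen. C3 carries one hydrogen and is double-bonded to C9. C9 carries the methoxy group. C8 carries the ethoxy group and one hydrogen, and it is bonded to C6. That is the left side. On the right side the ring is gone. The chain runs C8, C9, C3, C6, and the oxygen stays on C6. So I can name the changes. C6-C8 breaks. C6-C3 rises to a double bond. C9-C8 rises to a double bond. C3-C9 drops to a single bond.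

Now the reasoning of the forecast. The forecaster reasoned that the ethoxy group on C8 would rotate outward as the bond stretches, and that its oxygen lone pair would then stabilize the breaking bond, but that direction is mistaken: the drawn product has the ethoxy group cis to C3, so it rotates inward in this step. The forecaster reasoned from the unsubstituted cyclobutenone and expected the supposedly outward donor to trim its barrier. The methoxy group on C9 was thought to give a further small lowering by conjugation in the developing vinylketene. For the breaking bond, the forecaster inferred a length from cyclobutene-type openings. It reasoned that the supposed help of the donor would put the value slightly beyond theirs. The forecaster concluded that the bond would be well along toward cleavage while the diene would still be far from planar, and that this mix would make the transition state central.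

That leaves three things to check: the height, the length of C6-C8 and the look of the transition state. I take them in turn.

I want a saddle point to stand on. The calculation locates one with a single imaginary frequency of 488i cm-1.

Next the energies. What follows is free energy (harmonic, 1 M) at ωB97M-V/def2-TZVP on geometries from B3LYP-D3(BJ)/def2-SVP in the gas phase wherever nothing else is named, with each barrier counted from the reactant at its lowest located minimum. I begin with the two ends of the step. The step as drawn has a 1.7 kcal/mol reaction energy in free energy (harmonic, 1 M) between the separate, relaxed molecules of the two sides at ωB97M-V/def2-TZVP//B3LYP-D3(BJ)/def2-SVP in the gas phase.

Now the climb itself. The calculation gives a barrier of 33.1 kcal/mol in free energy (harmonic, 1 M) above the reactant at its lowest located minimum at ωB97M-V/def2-TZVP//B3LYP-D3(BJ)/def2-SVP in the gas phase. The blind forecast of 25.0 kcal/mol for the barrier in free energy (harmonic, 1 M) above the reactant at its lowest located minimum at ωB97M-V/def2-TZVP//B3LYP-D3(BJ)/def2-SVP in the gas phase lies 8.1 kcal/mol under the calculated value.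

On to the geometry. One bond carries the step, so I put its two lengths side by side: C6-C8 at 1.58 Å at the reactant end of the path and C6-C8 at 2.16 Å at the transition state. The forecast of 2.05 Å for C6-C8 is 0.11 Å shorter than the calculated value and counts as a hit.

Now the electrons. Bond orders are Wiberg bond orders in the IAO basis and charges are IAO charges, at B3LYP-D3(BJ)/def2-SVP. I look at the two ends of the breaking bond, each at both points of the path. The carbonyl end shows C6 with a charge of 0.37 e at the reactant end of the path and C6 with a charge of 0.42 e at the transition state. The ethoxy end shows C8 with a charge of 0.03 e at the reactant end of the path and C8 with a charge of -0.07 e at the transition state.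

Bond orders come next. Here I find C6-C8 with a bond order of 0.37. The three bonds around it give C6-C3 with a bond order of 1.37, C9-C8 with a bond order of 1.26 and C3-C9 with a bond order of 1.29.

How do the changes run along the path? Along the path the bonds change in one stage. How far has the breaking bond come? C6-C8 has made 62% of its change in bond order at the transition state. As for the position of the transition state, the blind forecast that the transition state would be central does not hold: this is a late transition state.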